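`COc1cccc([C:1]#[N+:2][O-:6])c1.C[C:7]#[CH:5]`

The ring in which the bonds change holds five reacting atoms at the saddle point, C1, N2, O6, C5 and C7, and the reaction that passes through it is `COc1cccc([C:1]#[N+:2][O-:6])c1.C[C:7]#[CH:5]>>COc1cccc(-[c:1]2[n:2][o:6][cH:5][c:7]2C)c1`. The step drawn here, read from left to right, is a 1,3-dipolar cycloaddition of a nitrile oxide to an alkyne. In the nitrile oxide `COc1cccc([C:1]#[N+:2][O-:6])c1`, C1 is bonded to the benzene ring that carries the methoxy group and is joined by a triple bond to N2, which bears the formal positive charge; O6, bonded to N2, bears the formal negative charge. In the alkyne `[CH:5]#[C:7]C`, C7 carries the methyl group and C5 carries a hydrogen atom, with a triple bond between them. Two bonds form: C1-C7 and O6-C5. The product `COc1cccc(-[c:1]2[n:2][o:6][cH:5][c:7]2C)c1` has a five-membered ring in which the methyl group stands on C7, next to C1, and the hydrogen atom stands on C5, next to O6.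

How high is the barrier of this step, what reaction energy belongs to it, and how far do these numbers differ from one level to the next? The saddle point and the minima on both sides were optimised at B3LYP-D3(BJ)/def2-SVP, and each other level below is a single point on those structures. The level here is B3LYP-D3(BJ)/def2-SVP in the gas phase and the kind of energy electronic energy, save where another is named; a barrier is measured from the separated molecules. The calculation gives a 13.0 kcal/mol barrier above the separated molecules, in electronic energy at B3LYP-D3(BJ)/def2-SVP in the gas phase. Between the two sides of the reaction stands a -78.1 kcal/mol reaction energy between the separate, relaxed molecules of the two sides, in electronic energy at B3LYP-D3(BJ)/def2-SVP in the gas phase.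

The second level brings a new functional and a new basis set to the same structures. Its single point yields an 18.2 kcal/mol barrier above the separated molecules, in electronic energy at M06-2X/6-311+G(d,p)//B3LYP-D3(BJ)/def2-SVP in the gas phase. For the two sides of the reaction, the same single point yields a -78.0 kcal/mol reaction energy between the separate, relaxed molecules of the two sides, in electronic energy at M06-2X/6-311+G(d,p)//B3LYP-D3(BJ)/def2-SVP in the gas phase. Set against B3LYP-D3(BJ)/def2-SVP, M06-2X/6-311+G(d,p)//B3LYP-D3(BJ)/def2-SVP raises the barrier, counted from the separated molecules, by 5.2 kcal/mol, both in electronic energy in the gas phase.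

The third level keeps the functional of the second and changes the basis set. Its result for the saddle point is a 20.4 kcal/mol barrier above the separated molecules, in electronic energy at M06-2X/def2-TZVP//B3LYP-D3(BJ)/def2-SVP in the gas phase. The two sides of the reaction are then separated by a -76.5 kcal/mol reaction energy between the separate, relaxed molecules of the two sides, in electronic energy at M06-2X/def2-TZVP//B3LYP-D3(BJ)/def2-SVP in the gas phase. Set against B3LYP-D3(BJ)/def2-SVP, M06-2X/def2-TZVP//B3LYP-D3(BJ)/def2-SVP raises the barrier, counted from the separated molecules, by 7.4 kcal/mol, both in electronic energy in the gas phase.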